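Which bonds must be made and which lost in `COC(=O)[N:8]=[N+:5]=[N-:4].c1coc(C[C:9]#[CH:3])n1>>COC(=O)[n:8]1[n:5][n:4][c:9](Cc2ncco2)[cH:3]1`, and what sits at the reacting atoms?

As drawn, from left to right, this step is a 1,3-dipolar cycloaddition of an azide to an alkyne.

Two new bonds have to be made, N8-C3 and N4-C9, and the drawing breaks no bond outright: no atom leaves its partner. On the left stand two molecules. The azide `COC(=O)[N:8]=[N+:5]=[N-:4]` is a chain of three nitrogens, N8, N5 and N4, with a positive formal charge on the middle atom N5 and a negative one on the end atom N4. The other end, N8, carries a methoxycarbonyl group, joined through its carbonyl carbon. The alkyne `[CH:3]#[C:9]Cc1ncco1` has its triple bond between C3 and C9. C3 is the terminal carbon and carries a hydrogen, and C9 carries a methylene group. That methylene group links the alkyne to an oxazole. The oxazole is a five-membered ring with one oxygen and one nitrogen, and the methylene group stands on the ring carbon between those two heteroatoms.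

On the right stands one molecule, the triazole `COC(=O)[n:8]1[cH:3][c:9](Cc2ncco2)[n:4][n:5]1`. Its ring has five members, three nitrogens and two carbons. The new bond N8-C3 joins the nitrogen with the methoxycarbonyl group to the carbon with the hydrogen. The new bond N4-C9 joins the end nitrogen, which bears no substituent, to the carbon with the methylene group. The formal charges on N5 and N4 are absent from the product. C3-C9, a triple bond in the alkyne, is a ring bond here, and N8-N5 and N5-N4, drawn double in the azide, are ring bonds too.

The two levels differ in how the energy is computed, not in the structures: the geometries are those of B3LYP-D3(BJ)/def2-SVP; a reaction energy is the difference between the separate, relaxed molecules of the two sides; all energies are electronic energies in the gas phase.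

At B3LYP/def2-SVP this step's reaction energy is -65.4 kcal/mol; at B3LYP-D3(BJ)/def2-SVP it is -71.1 kcal/mol: a shift of -5.7 kcal/mol.

In this class, with 427 steps counted, the same change of level shifts the reaction energy by -6.7 kcal/mol in the median, by -8.2 kcal/mol to -5.3 kcal/mol in eight of ten; this step, one of those counted, lies inside that span.

For a further step in this class, the class's rule gives that step's reaction energy at B3LYP-D3(BJ)/def2-SVP as the one at B3LYP/def2-SVP less 6.7 kcal/mol; 1.5 kcal/mol is the margin, as far as that span reaches from the median; that margin is on the change of level alone.

On this step: -65.4 kcal/mol less 6.7 kcal/mol gives -72.1 kcal/mol; at B3LYP-D3(BJ)/def2-SVP the calculation gives -71.1 kcal/mol, 1.0 kcal/mol away, inside the margin.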